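I start with what the forecaster could see. It had the two structures, the list of bonds that change, the level and the medium. It had no energy, no length and no bond order from the calculation.

Let me look at the same structures. The reactant is `C=[C:9]([C:8](C)=O)/[C:3](C)=[N:5]/N`. C9 carries a terminal methylene group, the acetyl carbon C8 and the hydrazone carbon C3. C3 is doubly bonded to N5, and N5 bears an amino group. The product is `C=[C:9]=[C:3](C)[N:5](N)[C:8](C)=O`. The acetyl group now sits on N5. C8-C9 breaks. C8-N5 forms. C3-C9 rises to a double bond, and an allene results. C3-N5 drops to a single bond. The four atoms C8, C9, C3 and N5 close a ring of four atoms at the transition state. That much is on the page.

Now the forecaster's reasoning. It pictured an acyl shift through this four-membered cycle, with C8 expected to be partly bonded to both C9 and N5. The forecaster reasoned that such a cycle would be costly in geometry. It thought that the reactant would give up its conjugation on the way, and that the cumulated product would lie high in energy. Against this, the forecaster argued that the lone pair of N5 could attack the carbonyl carbon, so that C8 would pass through something like a tetrahedral carbon. It expected this to keep the barrier under that of a plain alkyl shift. The forecaster thought that the amino group would make N5 a good nucleophile. It weighed these points against each other and guessed a barrier from the balance. For the geometry, the forecaster expected both bonds at C8 to be stretched away from their equilibrium values, with C8-N5 expected to be the shorter of the pair. It reasoned that making and breaking would be comparably advanced, so that the transition state should be central.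

Next I turn to the calculation, geometry before energy. The path runs in one stage. The saddle point has a single imaginary frequency of 426i cm-1. It shows C8-N5 at 1.56 Å and C8-C9 at 1.97 Å at the transition state. For reference, I note a C8-C9 distance of 1.52 Å at the reactant end of the path. At the other side the calculation gives a C8-N5 distance of 1.39 Å at the product end of the path.

How far have the bonds changed? A convention comes in here: by bond order is meant the Wiberg bond order in the IAO basis, by charge the IAO charge, at B3LYP-D3(BJ)/def2-SVP. The calculation gives a bond order of 0.76 for C8-N5 at the transition state and a bond order of 0.46 for C8-C9. In terms of progress, C8-N5 has made 66% of its change in bond order. Likewise, C8-C9 has made 53% of its change in bond order. For the pair, the two forming and breaking bonds have made 59% of their change in bond order on average. The ring's other two bonds show a bond order of 1.32 for C3-C9 and a bond order of 1.43 for C3-N5. The calculation also gives a synchronicity of 0.90 at the transition state.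

What moves in the imaginary mode? There, of the stretching of the two forming and breaking bonds in the imaginary mode, C8-C9 makes up 91%.

Now the energies. Their convention: energies are given in electronic energy at ωB97M-V/def2-TZVP//B3LYP-D3(BJ)/def2-SVP in the gas phase, unless something else is named, and a barrier is counted from the minimum at the reactant end of the path. The calculation gives a barrier of 51.6 kcal/mol in electronic energy above the minimum at the reactant end of the path at ωB97M-V/def2-TZVP//B3LYP-D3(BJ)/def2-SVP in the gas phase. Across the three methods, on this one geometry the barrier in electronic energy above the minimum at the reactant end of the path in the gas phase comes to 50.2 kcal/mol at B3LYP-D3(BJ)/def2-SVP, 52.5 kcal/mol at M06-2X/def2-TZVP and 51.6 kcal/mol at ωB97M-V/def2-TZVP. For the whole step the calculation gives a reaction energy of 11.2 kcal/mol in electronic energy between the minima at the two ends of the path at ωB97M-V/def2-TZVP//B3LYP-D3(BJ)/def2-SVP in the gas phase.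

I go through the verdicts one at a time. On the barrier: the blind forecast of 37.0 kcal/mol for the barrier in electronic energy above the minimum at the reactant end of the path at ωB97M-V/def2-TZVP//B3LYP-D3(BJ)/def2-SVP in the gas phase came out 14.6 kcal/mol too low. On the new bond: the blind forecast of 1.95 Å for C8-N5 at the transition state came out 0.39 Å too long. On the breaking bond: the forecast of 2.05 Å for C8-C9 came out 0.08 Å too long, which counts as a hit. On the position of the transition state: the blind forecast that the transition state would be central holds: this is a central transition state.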